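`[CH2:7]=[NH+:4][CH2-:2].CC(C)(C)[CH:3]=[CH2:5]>>CC(C)(C)[C@H:3]1[CH2:2][NH:4][CH2:7][CH2:5]1`

`[CH2:7]=[NH+:4][CH2-:2].CC(=O)N[CH:3]=[CH2:5]>>CC(=O)N[C@H:3]1[CH2:2][NH:4][CH2:7][CH2:5]1`

The two reactions shown share their class: either one, taken from left to right as drawn, is a 1,3-dipolar cycloaddition of an azomethine ylide to an alkene.

One group is swapped between the two, and it stands on C3: the tert-butyl member has a tert-butyl group there, the acetamido member an acetamido group attached through its amide nitrogen. On the left-hand side of each member stand two molecules. One is the azomethine ylide, with C7 double-bonded to N4, a formal positive charge on N4 and a formal negative charge on C2. The other is the alkene, with its double bond between C5 and C3. On the right-hand side stands one neutral five-membered ring, running C3, C2, N4, C7, C5 and back to C3. Two bonds are new there: C7-C5 and C2-C3. C7-N4 and C5-C3 each drop to a single bond, and both formal charges are gone. The changed group sits directly on C3 on both sides: an alkene carbon on the left, and on the right a ring carbon holding the new bond C2-C3.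

Neither the kind of energy nor the medium changes: each number is an electronic reaction energy in the gas phase; either member's reaction energy is a difference between the separate, relaxed molecules of the two sides: right-hand side less left-hand side; structures are not part of the comparison: reactants and products are those optimised at B3LYP-D3(BJ)/def2-SVP for both levels; a difference of 1.0 kcal/mol or less is too close to call; above that, the lower reaction energy is the more negative or less positive one.

The tert-butyl member's reaction energy at B3LYP-D3(BJ)/def2-SVP amounts to -65.5 kcal/mol, the acetamido member's to -64.1 kcal/mol; the difference comes to 1.4 kcal/mol, and the lower value belongs to the tert-butyl member.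

At B3LYP-D3(BJ)/def2-TZVP the reaction energy of the tert-butyl member is -59.6 kcal/mol and that of the acetamido member -58.4 kcal/mol; the two differ by 1.2 kcal/mol, with the tert-butyl member the lower.

The difference, the acetamido member's reaction energy less the tert-butyl member's, is itself a reaction energy: that of a formal exchange, the acetamido member's reaction run forwards and the tert-butyl member's run backwards.

Between B3LYP-D3(BJ)/def2-SVP and B3LYP-D3(BJ)/def2-TZVP the shifts in reaction energy are +5.9 kcal/mol for the tert-butyl member, +5.7 kcal/mol for the acetamido member: the difference goes from +1.4 kcal/mol to +1.2 kcal/mol, a change of 0.2 kcal/mol.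

Within the class (381 counted pairs from 354 reactions), one reaction energy shifts by 6.7 kcal/mol and a pair's difference by 0.5 kcal/mol (median sizes); in eight pairs out of ten the difference changes by 1.1 kcal/mol at most; ranking is possible at B3LYP-D3(BJ)/def2-SVP for 298 pairs: at B3LYP-D3(BJ)/def2-TZVP the ranking comes out the same in 260, opposite in none, too close to call in 38; that count includes this pair.

For a pair of the class that was not counted, take the difference as it stands at B3LYP-D3(BJ)/def2-SVP and use that value at B3LYP-D3(BJ)/def2-TZVP: eight pairs out of ten stay within 1.1 kcal/mol; in 260 of the 298 ranked pairs the lower member stays the same; the 0.5 kcal/mol of a difference compares with 6.7 kcal/mol for a reaction energy on its own: at least double; the counts compare one setting with the other and give no verdict on either level.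

The rule, applied to this pair, misses by 0.2 kcal/mol, within the 1.1 kcal/mol allowed; the ranking is the same both times: the tert-butyl member lies lower at B3LYP-D3(BJ)/def2-SVP and at B3LYP-D3(BJ)/def2-TZVP.

How often such an estimate holds was counted on some computed cases of the class; for further cases it may hold less often.

B3LYP-D3(BJ)/def2-TZVP puts the reaction energies too high: on the same geometries ωB97M-V/def2-TZVP gives -72.1 kcal/mol for the tert-butyl member and -71.2 kcal/mol for the acetamido member.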